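`O=[C:2]1[CH:9]=[CH:6][C@H:4]1c1cccnc1>>O=[C:2]=[CH:9]/[CH:6]=[CH:4]/c1cccnc1`

`CC(C)(C)O[C@H:4]1[CH:6]=[CH:9][C:2]1=O>>CC(C)(C)O/[CH:4]=[CH:6]/[CH:9]=[C:2]=O`

The two reactions shown share their class: either one, taken from left to right as drawn, is an electrocyclic ring opening of a cyclobutenone to a vinylketene.

The 3-pyridyl member and the tert-butoxy member share one set of reacting atoms, C2, C9, C6 and C4, and one change of bonds among them. On the left-hand side of each reaction these four carbons form a four-membered ring: C2 carries the carbonyl oxygen, C9 and C6 are joined by the ring's double bond, and C4 is a saturated stereocentre bearing one hydrogen and bonded to C2. On the right-hand side of each reaction the ring is gone, and the four carbons form an open chain with C2 and C4 at its two ends. The C2-C4 bond breaks. C2-C9 rises to a double bond, and C2 now stands between two double bonds, one to oxygen and one to C9. C6-C4 also rises to a double bond, and C9-C6 drops to a single bond. The one group changed is the substituent on C4: the 3-pyridyl group, bound through a ring carbon, in the 3-pyridyl member, and the tert-butoxy group, bound through its oxygen, in the tert-butoxy member. On both sides that group sits on C4, an atom whose bonds change: on the left-hand side C4 is one end of C2-C4, on the right-hand side one end of the C6-C4 double bond.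

Lower means further towards the negative; at 1.0 kcal/mol or less apart, two reaction energies are too close to call; only the kind of energy changes; level and medium stay B3LYP-D3(BJ)/def2-SVP and the gas phase; one definition serves both members: right-hand side less left-hand side, taken between the reactant and the product, each at its lowest located minimum; neither kind of energy has structures of its own: structures and harmonic frequencies are those of B3LYP-D3(BJ)/def2-SVP; free energy is meant at 298.15 K, with each molecule as an ideal gas at 1 atm.

The 3-pyridyl member has a reaction energy of -10.8 kcal/mol in electronic energy, the tert-butoxy member one of -7.8 kcal/mol, so that the 3-pyridyl member lies 3.0 kcal/mol lower.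

For the reaction energy in free energy the calculation returns -12.2 kcal/mol for the 3-pyridyl member and -10.2 kcal/mol for the tert-butoxy member: the 3-pyridyl member is lower in reaction energy by 2.0 kcal/mol.

On paper, the tert-butoxy member's reaction forwards and the 3-pyridyl member's backwards add up to an exchange, whose energy is the tert-butoxy member's reaction energy less the 3-pyridyl member's.

The 3-pyridyl member's reaction energy shifts by -1.4 kcal/mol between electronic energy and free energy; the tert-butoxy member's shifts by -2.4 kcal/mol; with its sign, the difference is +3.0 kcal/mol before and +2.0 kcal/mol after the change, 1.0 kcal/mol apart.

Within the class (275 counted pairs from 256 reactions), by size, reaction energies shift by 2.0 kcal/mol in the median and differences change by 0.5 kcal/mol; eight in ten differences change by no more than 1.0 kcal/mol; a lower member is named in electronic energy in 198 pairs; in free energy that member stays lower in 188, gives way in none, and the call is too close in 10; that count includes this pair.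

For one more pair from the class, take the difference as it stands in electronic energy and use that value in free energy: eight pairs out of ten stay within 1.0 kcal/mol; the ranking is kept in 188 of 198 ranked pairs; the 0.5 kcal/mol of a difference compares with 2.0 kcal/mol for a reaction energy on its own: at least double; the accuracy of the harmonic treatment is not what these counts test.

This pair's own difference changes by 1.0 kcal/mol between the two settings, within the rule's 1.0 kcal/mol; the 3-pyridyl member stays the lower member, in electronic energy and in free energy.

How often such an estimate holds was counted on some computed cases of the class; for further cases it may hold less often.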